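The bonds to sort out are in `O=S(=O)(c1ccccc1)[N:6]=[N+:4]=[N-:3].CC(=O)[C:5]#[CH:2]>>CC(=O)[c:5]1[n:3][n:4][n:6](S(=O)(=O)c2ccccc2)[cH:2]1`: N6-C2 and N3-C5 are the two new ones.

As drawn, from left to right, this step is a 1,3-dipolar cycloaddition of an azide to an alkyne.

Now the partners, for when I reread this. The azide `[N-:3]=[N+:4]=[N:6]S(=O)(=O)c1ccccc1` is a chain of three nitrogens hung on a sulfonyl group: N6 is bonded to sulfur, which also holds two oxygens and a phenyl ring, N4 in the middle carries the formal plus charge, and N3 at the free end carries the formal minus charge. The alkyne `[CH:2]#[C:5]C(C)=O` has its triple bond between C2 and C5. C2 is the end carbon and bears one hydrogen. C5 bears the acetyl group, attached through that group's carbonyl carbon. Pairing up the ends: N6, the sulfonyl-bearing nitrogen, bonds to C2, the hydrogen-bearing carbon, and N3, the free end of the azide, bonds to C5, the acetyl-bearing carbon. The drawn product `CC(=O)[c:5]1[cH:2][n:6](S(=O)(=O)c2ccccc2)[n:4][n:3]1` is a triazole, a five-membered ring of three nitrogens and two carbons. N6-N4 and N4-N3, the two double bonds of the azide as drawn, are now ring bonds, and so is C2-C5, the former triple bond. In that ring, C2 stands between the sulfonyl-bearing N6 and the acetyl-bearing C5.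

No structure was relaxed in a solvent model: each such model acts on the gas-phase geometries as they are; one level serves throughout, B3LYP-D3(BJ)/def2-SVP, and the energies are electronic; a barrier is counted from the separated molecules. For this step the calculation gives a barrier of 11.0 kcal/mol in the gas phase and of 12.6 kcal/mol in a conductor-like polarizable continuum model of toluene: a change of +1.6 kcal/mol. Taking the 486 counted steps of the class together, the same change of medium shifts the barrier by +1.1 kcal/mol in the median, and by +0.6 kcal/mol to +1.7 kcal/mol in eight of ten; this step belongs to those counted and lies within that span. Where a further step of this class comes in, add 1.1 kcal/mol to the value in the gas phase, and the result estimates that step's barrier in the conductor-like model of toluene; the margin that goes with the estimate is 0.6 kcal/mol (so far does the span reach from its median); the margin is as wide as the shift scatters in the class and says nothing of a model's accuracy; at 0.6 kcal/mol the margin is over half of the median's 1.1 kcal/mol: the rule says which way the barrier shifts rather than how far. Carried out on this step, the rule gives 11.0 kcal/mol plus 1.1 kcal/mol, that is 12.1 kcal/mol; in the conductor-like model of toluene the calculation finds 12.6 kcal/mol, and that leaves 0.5 kcal/mol, inside the margin; without the 1.1 kcal/mol of the rule the gap is 1.6 kcal/mol.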